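`C[n:2]1[n:5][c:8](-c2ccc([N+](=O)[O-])cc2)[o:3][c:9]1=O`

The bonds in question are C8-O3 and N2-C9, in this reaction: `C[n:2]1[n:5][c:8](-c2ccc([N+](=O)[O-])cc2)[o:3][c:9]1=O>>C[N-:2][N+:5]#[C:8]c1ccc([N+](=O)[O-])cc1.O=[C:9]=[O:3]`. The step drawn here, read from left to right, is a loss of carbon dioxide from a 1,3,4-oxadiazol-2(3H)-one to a nitrile imine. The starting material is built on a five-membered ring, which reads N2, N5, C8, O3, C9 and back to N2. N2 carries a methyl group. C8 carries a phenyl ring with a nitro group at the para position. C9 carries a carbonyl oxygen outside the ring, and its other two neighbours are N2 and O3. N5 carries no substituent, and its two neighbours are N2 and C8. O3 is the ring oxygen, bonded to C8 and C9.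

C8-O3 breaks and N2-C9 breaks, and no bond forms between atoms that were apart in the starting material. With two ring bonds gone, the ring comes apart into two molecules. One of them holds C9, O3 and the carbonyl oxygen: C9-O3 rises to a double bond, so C9 now bears two double bonds to oxygen, and this molecule is carbon dioxide. The other holds N2, N5 and C8 as an open chain: C8-N5, drawn as a double bond in the ring, rises to a triple bond, N5 now bears a positive formal charge and N2 a negative one. The methyl group stays on N2 and the nitrophenyl group stays on C8. The nitro group takes no part in the bond changes, and no hydrogen atom changes its place. The starting material is neutral, and so is each of the two products.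

B3LYP-D3(BJ)/def2-SVP, gas phase, for energies, geometries and harmonic frequencies alike; in this class one molecule passes through the saddle point, and both barriers count from the reactant at its lowest located minimum. Added here is the change in zero-point energy, the energy that a molecule's vibrations keep even at absolute zero. This reaction's barrier: 55.8 kcal/mol in electronic energy, 52.5 kcal/mol with zero-point energy; the correction is -3.3 kcal/mol. 83 reactions counted for the class: a median correction of -3.3 kcal/mol, four in five between -3.6 kcal/mol and -3.0 kcal/mol. Taking 3.3 kcal/mol off the electronic barrier of each of these reactions gave the one with zero-point energy to within 0.3 kcal/mol in at least four cases in five: the margin to keep. 55.8 kcal/mol less 3.3 kcal/mol leaves 52.5 kcal/mol; computed: 52.5 kcal/mol; the gap, 0.0 kcal/mol, lies inside the margin.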